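`C[Si](C)(C)[C:8]#[N+:2][O-:4].C[C:3]1=[CH:5]C1>>C[Si](C)(C)[C:8]1=[N:2][O:4][C@@:3]2(C)C[C@@H:5]12`

`CC[C:8]#[N+:2][O-:4].C[C:3]1=[CH:5]C1>>CC[C:8]1=[N:2][O:4][C@@:3]2(C)C[C@@H:5]12`

As drawn, from left to right, either reaction is a 1,3-dipolar cycloaddition of a nitrile oxide to an alkene.

What stays the same in the trimethylsilyl member and the ethyl member is the alkene, a methylcyclopropene: a three-membered carbon ring whose double bond joins C3, which carries a methyl group, to C5, which carries a hydrogen; the third ring atom is a methylene carbon. The nitrile oxide has the same reacting chain in both members: C8 is triple-bonded to N2, which bears a formal positive charge, and N2 is single-bonded to O4, which bears a formal negative charge. In both reactions two new bonds form, C8-C5 and O4-C3, and no bond breaks as drawn. C5-C3 drops to a single bond, and C8-N2, drawn triple in the reactant, is drawn double in the product. The one group that is changed stands on C8, an atom that gains a bond: the trimethylsilyl member has a trimethylsilyl group there, joined through silicon, and the ethyl member has an ethyl group, joined through its methylene carbon. Each product is a fused bicycle: a five-membered ring of C8, N2, O4, C3 and C5 shares C5-C3 with the three-membered ring, and it keeps the methyl group on C3 and the varied group on C8.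

Both members' barriers are counted from the separated molecules; gaps of 1.0 kcal/mol or less are left uncalled; the barriers are told in electronic energy, all of them at B3LYP-D3(BJ)/def2-SVP; no structure is optimised anew in the solvent model: the geometries are the gas-phase ones. In the gas phase the calculation gives 10.3 kcal/mol for the trimethylsilyl member and 6.0 kcal/mol for the ethyl member; between the two lies a gap of 4.3 kcal/mol, the ethyl member being the lower. The trimethylsilyl member's barrier stands at 11.2 kcal/mol and the ethyl member's at 7.6 kcal/mol in a conductor-like polarizable continuum model of acetonitrile: the two lie 3.6 kcal/mol apart, and the ethyl member has the lower barrier. Set against the gas phase, the conductor-like model of acetonitrile moves the trimethylsilyl member's barrier by +0.9 kcal/mol and the ethyl member's by +1.6 kcal/mol; the gap between the two, counted as the ethyl member's barrier less the trimethylsilyl member's, changes from -4.3 kcal/mol to -3.6 kcal/mol, by 0.7 kcal/mol. Taking the counted pairs of the class together, 781 pairs of 884 reactions, by size, the median move is 1.6 kcal/mol for a barrier and 0.3 kcal/mol for a gap, and eight gaps of ten move by 0.7 kcal/mol or less; 445 of the pairs have a gap that is called in the gas phase: in the conductor-like model of acetonitrile the order is kept in 388 of these, turned round in 1 and too close to call in 56; this pair is among those counted. If a further pair of this class is in question, what the gap is in the gas phase serves as the estimate in the conductor-like model of acetonitrile, and 0.7 kcal/mol is what eight of ten keep within; a single barrier is another matter: its median move, 1.6 kcal/mol, is at least twice the gap's, 0.3 kcal/mol; none of these numbers says how accurate the continuum model is. This pair's own move of the gap, 0.7 kcal/mol, lies within the 0.7 kcal/mol of eight in ten; the ethyl member has the lower barrier in the gas phase and in the conductor-like model of acetonitrile alike: the order holds.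

How often such an estimate holds was counted on some computed cases of the class; for further cases it may hold less often.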